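At the reactant end of the path stand two molecules, `CC(=O)[N-:5]/[N+:1](C)=[N:3]/C` and `FC(F)(F)[C:6]#[CH:4]`, each still bonded as drawn. The first is a chain of three nitrogens. N5 at one end carries the acetyl group and the formal negative charge, N1 in the middle carries a methyl group and the formal positive charge, and N3 at the other end carries a methyl group and is joined to N1 by a double bond. The second is an alkyne: C6 bears the trifluoromethyl group, C4 bears the hydrogen, and a triple bond joins them.

As drawn, from left to right, this step is a 1,3-dipolar cycloaddition of an azimine to an alkyne.

The product as drawn is `CC(=O)[N:5]1[CH:4]=[C:6](C(F)(F)F)[N:3](C)[N:1]1C`, a five-membered ring of three nitrogens and two carbons, and the formal charges of the chain are gone. Reading the drawings against each other, two bonds form and none breaks. The new bonds are N3-C6 and N5-C4. N3-N1 drops to a single bond, and C6-C4 drops to a double bond. The nitrogen N3 thus ends up on the carbon with the trifluoromethyl group, and the nitrogen N5 on the carbon with the hydrogen.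

Several things are open. Where on the path does the transition state lie? How far have the two new bonds come at that point? How high is the barrier? Where along the path does each new bond pass its midpoint? And how many stages does the path have?

Energies and bond orders now come in. The level is B3LYP-D3(BJ)/def2-SVP in the gas phase and the energies are given in electronic energy, unless something else is named; a barrier is counted from the complex of the two partners. By bond order is meant the Wiberg bond order in the IAO basis, by charge the IAO charge. The atoms to watch are the two pairs that the new bonds join, N3 with C6 and N5 with C4. In the calculation, 2% into the stretch of the path in which the bonds change, the electronic energy at B3LYP-D3(BJ)/def2-SVP in the gas phase stands at 6.4 kcal/mol above the complex of the two partners; N3-C6 is 2.73 Å long (bond order 0.05), N5-C4 is 2.50 Å long (0.08).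

The next thing to look for is the top of the climb. Where does the transition state lie? By the calculation, the transition state comes at 43% of the stretch of the path in which the bonds change, and judged by how far the bond changes have come, the transition state is early.

At that geometry the same two pairs of atoms are the ones to read again. 43% into the stretch of the path in which the bonds change, the electronic energy at B3LYP-D3(BJ)/def2-SVP in the gas phase stands at 11.8 kcal/mol above the complex of the two partners; N3-C6 is 2.29 Å long (bond order 0.26), N5-C4 is 2.06 Å long (0.36). The point at 43% of that stretch is not the path's end: its energy stands 65.8 kcal/mol above the minimum at the product end of the path. The step has a reaction energy of -54.0 kcal/mol in electronic energy between the minima at the two ends of the path at B3LYP-D3(BJ)/def2-SVP in the gas phase.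

How high is the transition state above the starting complex? The climb comes out as an 11.8 kcal/mol barrier in electronic energy above the complex of the two partners at B3LYP-D3(BJ)/def2-SVP in the gas phase, and beside it stands a 15.8 kcal/mol barrier in electronic energy above the complex of the two partners at ωB97M-V/def2-TZVP//B3LYP-D3(BJ)/def2-SVP in the gas phase.

Now the two new bonds, each on its own. Where along the stretch does each pass its midpoint? In the computed path, N3-C6 is half changed at 66% of the stretch of the path in which the bonds change, and N5-C4 is half changed at 55% of that stretch.

What remains is the shape of the path as a whole: how many stages does it have? The path has a single stage.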